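`O=[c:8]1[o:6][n:5][c:4](-[c:3]2ccccc2Cl)[o:2]1`

Start with the ring and look at what sits on it. You have a five-membered ring of C8, O6, N5, C4 and O2. C8 carries a carbonyl oxygen outside the ring, and N5 sits between C4 and O6. C4 carries an aryl ring through C3, and that aryl ring has a chlorine on the carbon next to C3. Here is the step: `O=[c:8]1[o:6][n:5][c:4](-[c:3]2ccccc2Cl)[o:2]1>>O=[C:8]=[O:6].Clc1cccc[c:3]1[N:5]=[C:4]=[O:2]`. The step drawn here, read from left to right, is a loss of carbon dioxide from a dioxazolone to an isocyanate (the Lossen type).

What has to change? The bonds C3-C4, N5-O6 and C8-O2 break, and C3-N5 forms. C8 and O6 leave as carbon dioxide, and the aryl ring ends up on N5.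

What would you expect from the structures alone? The forecaster reasoned that a fragile nitrogen-oxygen single bond in an oxygen-rich ring would give way to two very stable molecules. It expected a strongly downhill step. The forecaster reasoned that the barrier would depend on how far the nitrogen-oxygen bond would have to stretch before C3 could begin to bond to N5. It expected the aryl ring to slide across as that bond ruptured. It thought the chlorine would make this migration a little less easy.

So how high is the climb? For the numbers, unless something else is named, an energy here is an electronic energy at ωB97M-V/def2-TZVP on geometries from B3LYP-D3(BJ)/def2-SVP in the gas phase, and a barrier is counted from the reactant at its lowest located minimum. The calculation gives a barrier in electronic energy above the reactant at its lowest located minimum at ωB97M-V/def2-TZVP//B3LYP-D3(BJ)/def2-SVP in the gas phase that comes to 41.7 kcal/mol. The blind forecast of 36.0 kcal/mol for the barrier in electronic energy above the reactant at its lowest located minimum at ωB97M-V/def2-TZVP//B3LYP-D3(BJ)/def2-SVP in the gas phase lies 5.7 kcal/mol under the calculated value.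

Now go from one kind of energy to the next. Zero-point energy is the vibrational energy that a molecule keeps even at absolute zero. With that term you reach a barrier in electronic energy with zero-point energy above the reactant at its lowest located minimum at ωB97M-V/def2-TZVP//B3LYP-D3(BJ)/def2-SVP in the gas phase that comes to 38.6 kcal/mol. Enthalpy brings a barrier in enthalpy above the reactant at its lowest located minimum at ωB97M-V/def2-TZVP//B3LYP-D3(BJ)/def2-SVP in the gas phase that comes to 39.3 kcal/mol. For free energy you have a barrier in free energy (harmonic, 1 atm) above the reactant at its lowest located minimum at ωB97M-V/def2-TZVP//B3LYP-D3(BJ)/def2-SVP in the gas phase that comes to 37.6 kcal/mol. Handling the low modes separately brings a barrier in free energy (low modes after Grimme, 1 atm) above the reactant at its lowest located minimum at ωB97M-V/def2-TZVP//B3LYP-D3(BJ)/def2-SVP in the gas phase that comes to 37.9 kcal/mol. Change the standard state and you read a barrier in free energy (harmonic, 1 M) above the reactant at its lowest located minimum at ωB97M-V/def2-TZVP//B3LYP-D3(BJ)/def2-SVP in the gas phase that comes to 37.6 kcal/mol. The low modes in that state give a barrier in free energy (low modes after Grimme, 1 M) above the reactant at its lowest located minimum at ωB97M-V/def2-TZVP//B3LYP-D3(BJ)/def2-SVP in the gas phase that comes to 37.9 kcal/mol.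

What if you keep the structures and change the method? Keeping the structures of the saddle point and of the minima on both sides as B3LYP-D3(BJ)/def2-SVP gave them, the barrier in electronic energy above the reactant at its lowest located minimum in the gas phase is 39.2 kcal/mol at B3LYP-D3(BJ)/def2-SVP, 38.6 kcal/mol at B3LYP/6-31G(d), 43.8 kcal/mol at PBE0-D3(BJ)/def2-TZVP and 41.7 kcal/mol at ωB97M-V/def2-TZVP. Going from B3LYP-D3(BJ)/def2-SVP to B3LYP/6-31G(d)//B3LYP-D3(BJ)/def2-SVP, in electronic energy in the gas phase, moves the barrier, counted from the reactant at its lowest located minimum, by 0.6 kcal/mol, which counts as about the same. Going from B3LYP-D3(BJ)/def2-SVP to PBE0-D3(BJ)/def2-TZVP//B3LYP-D3(BJ)/def2-SVP, in electronic energy in the gas phase, raises the barrier, counted from the reactant at its lowest located minimum, by 4.6 kcal/mol.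

And where does the step lead? The path ends with a reaction energy of -46.1 kcal/mol in electronic energy between the minima at the two ends of the path at ωB97M-V/def2-TZVP//B3LYP-D3(BJ)/def2-SVP in the gas phase. The calculation also has a reaction energy of -51.1 kcal/mol in electronic energy between the minima at the two ends of the path at B3LYP-D3(BJ)/def2-SVP in the gas phase. The separated molecules give a reaction energy of -43.0 kcal/mol in electronic energy between the separate, relaxed molecules of the two sides at ωB97M-V/def2-TZVP//B3LYP-D3(BJ)/def2-SVP in the gas phase. The blind forecast of -55.0 kcal/mol for the reaction energy in electronic energy between the separate, relaxed molecules of the two sides at ωB97M-V/def2-TZVP//B3LYP-D3(BJ)/def2-SVP in the gas phase lies 12.0 kcal/mol under the calculated value.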